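`[Au+:4]<-1(<-[C:1](C)#[C:6]1c1cccc(Sc2c([nH]c3ccccc23)C(OCC)=[O:2])c1[NH2:7])<-[C:5]1N(C)C(C)=C(C)N1C`

We start with an aryl alkyne held side-on on Au4 through C1 and C6, with the amine N7 on the neighbouring ring carbon and a sulfur link from that ring to an indole carrying an ethyl ester: `[Au+:4]<-1(<-[C:1](C)#[C:6]1c1cccc(Sc2c([nH]c3ccccc23)C(OCC)=[O:2])c1[NH2:7])<-[C:5]1N(C)C(C)=C(C)N1C>>[Au:4](<-[C:5]1N(C)C(C)=C(C)N1C)[C:6]1=[C:1]([NH2+:7]c2c(Sc3c4c([nH]c3C(OCC)=[O:2])cccc4)cccc12)C`. The step is the closure of a five-membered ring by a neighbouring heteroatom on a gold-bound alkyne. On our board, as the drawing has it, C1-N7 forms, and Au4-C1 breaks. The neural network potential OrbMol v2 provided the geometries and energies. The ligands of Au4 at the start include a tetramethyl imidazolylidene carbene. The complex is a cation with one charge, taken without a counterion.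

The forecaster was given the drawing, the kind of step, the method and a note on the starting form, and no number. The forecaster reasoned that the strongly donating carbene took some edge off the cation, yet the gold-held alkyne still looked ready for attack. The aniline nitrogen N7 seemed a moderately good nucleophile, its lone pair partly shared with the ring and the sulfur group beside it crowding it a little. The endo closure onto C1 looked awkward, for the alkyne and the arene were nearly collinear, and the bending this demanded was taken to hold the barrier at a moderate height. Contacts from the amine hydrogens to the sulfur or the ester carbonyl were thought to steady the start a little and add slightly to the climb, as N7 had to turn and give them up. The end was credited with a strong carbon-nitrogen bond, a strong vinyl-gold bond and, mistakenly, an aromatic indole frame (the new five-membered ring is not aromatic, as N7 has no lone pair left), but its charged ammonium nitrogen, with no base at hand, looked poor, and the forecaster settled on moderate exothermicity. The saddle point was placed early to central, with the forming bond still clearly longer than a full one and gold sliding toward C6.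

Now we walk through the calculated geometries. At the saddle point C1-N7 is 2.37 Å, in the second minimum 1.50 Å. Au4-C1 runs from 2.25 Å through 2.62 Å at the saddle to 3.05 Å. Au4-C6 is 2.28 Å in the first minimum, 2.09 Å at the transition state and 2.05 Å in the second minimum. The angle Au4-C6-C1 is 73° in the first minimum, 100° in the transition structure and 127° in the second minimum. C6-C1 is 1.25 Å in the transition state, against 1.23 Å in the first minimum and 1.34 Å in the second minimum. At the transition state Au4-C5 comes to 2.04 Å; it is 2.03 Å in the first minimum and 2.06 Å in the second minimum. At the saddle point the angle C5-Au4-C6 is 176°, in the second minimum 180°. The contact H7···O2 runs from 2.5 Å in the first minimum to 2.1 Å at the transition state and to 1.7 Å in the second minimum. The guess that the amine would give up its contact to the ester carbonyl on the climb did not hold.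

Next we put energies on the board. OrbMol v2 approximates ωB97M-V/def2-TZVPD; a small network taught at that level on similar steps corrected its electronic energies. Zero-point energy is left out of the electronic energies. The zero is the starting form, with gas-phase electronic energy. We read a climb of 14.7 kcal/mol to the saddle point. The barrier is that of one starting conformer. The end lies 15.7 kcal/mol below the start. That leaves a return barrier of 30.4 kcal/mol.

Now we hold the forecast against these results. For the barrier the forecast came to 12.0 kcal/mol, 2.7 kcal/mol too low. The forecast of -8.0 kcal/mol for the end minus the start turned out 7.7 kcal/mol too high. For C1-N7 in the transition structure the guess was 2.00 Å, 0.37 Å too short. For Au4-C1 at the transition state the guess, 2.62 Å, equals what was computed.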